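Take `O=[C:4]1[CH2:5][CH:7]=[C:3](C2CCC2)[CH2:6][O:2]1>>O=[C:4]=[O:2].C1CC([C:3]([CH:7]=[CH2:5])=[CH2:6])C1` and start with the bonds: C5-C4 breaks, C6-O2 breaks, and no bond forms between atoms that were apart. What has to be made, then? Order, in bonds that already stand. C5-C7 rises to a double bond, C3-C6 rises to a double bond, and O2-C4 rises to a double bond, while C7-C3 drops to a single bond.

Now walk round the reactant, `O=[C:4]1[CH2:5][CH:7]=[C:3](C2CCC2)[CH2:6][O:2]1`. What do you have? A six-membered ring of five carbons and one oxygen, closed as a cyclic ester. C4 is the carbonyl carbon, and it carries the oxygen that stands outside the ring. O2 is the ring oxygen joined to C4. C5 is a methylene group between C4 and C7. C7 bears one hydrogen and is double-bonded to C3. C3 carries the cyclobutyl group, and C6, a second methylene group, links C3 to O2.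

Count the ring bonds and you find six: two of them break, and the other four change order. Every bond of that ring has a part in this step. The cyclobutyl group has none: none of its bonds changes, and it stays on C3 throughout.

Where do the atoms end up? C4 leaves with O2 and the carbonyl oxygen as carbon dioxide, `O=C=O`. You can see that its carbon now has a double bond to each oxygen. C5, C7, C3 and C6 stay joined as a chain of four carbons in the diene `[CH2:5]=[CH:7][C:3](=[CH2:6])C1CCC1`. Read that chain from end to end: a double bond between C5 and C7, a single bond between C7 and C3, a double bond between C3 and C6. The one double bond of the chain in the reactant has become its central single bond.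

How high is the barrier to all of this?

Each number in a solvent rests on single points at the gas-phase geometries, in electronic energy at B3LYP-D3(BJ)/def2-SVP, and is set against the gas phase; the barrier is counted from the minimum at the reactant end of the path; up to 0.5 kcal/mol counts as about the same. For this loss of carbon dioxide from the ring, the calculation finds a barrier of 40.8 kcal/mol in the gas phase. In acetonitrile the conductor-like model lowers the barrier by 2.1 kcal/mol and SMD lowers it by 1.4 kcal/mol. In toluene the conductor-like model lowers the barrier by 1.1 kcal/mol and SMD lowers it by 0.4 kcal/mol: the second counts as about the same as in the gas phase. Acetonitrile leaves the barrier 1.0 kcal/mol below where toluene leaves it, both in the conductor-like model. The charges are IAO charges. The labelled atoms are C4, C5, C7, C3, C6 and O2, the ring atoms of the reactant as drawn: at them C5-C4 breaks, C6-O2 breaks, C5-C7 rises to a double bond, C3-C6 rises to a double bond, O2-C4 rises to a double bond, and C7-C3 drops to a single bond. At the transition state the labelled atoms bear about as much charge, signs aside, as at the reactant end of the path. Take 100 steps computed alike whose labelled atoms bear about as much charge, signs aside, at the transition state: acetonitrile in the conductor-like model lowers the barrier in 51 of them, leaves it about the same in 33 and raises it in 16; this step is among the 51 with the lower barrier; in SMD acetonitrile lowers this step's barrier.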